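The groups at the reacting atoms can be read straight off the drawn reaction: `COC(=O)c1ccc([C@H:9]([C:4]#[CH:3])[O:7][CH:5]=[CH2:2])cc1>>COC(=O)c1ccc([CH:9]=[C:4]=[CH:3][CH2:2][CH:5]=[O:7])cc1`. C9 carries one hydrogen, a benzene ring, O7 and C4, and it is the one stereocentre of the reactant. The benzene ring bears a methyl ester group para to C9. C4 is the inner carbon of a terminal alkyne, and it carries nothing beyond C9 and C3. C3, the outer alkyne carbon, carries one hydrogen. O7 joins C9 to C5, which carries one hydrogen and is double-bonded to C2, a methylene end. Apart from the aryl group on C9, none of the reacting atoms bears anything but hydrogen.

What kind of molecule is the reactant? It is an ether with two different carbons on O7: a vinyl group on one side and, on the other, a carbon that is both propargylic and benzylic.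

What kind of molecule is the product? The aryl group still stands on C9, and the chain now runs C9, C4, C3 as an allene, with C4 as its central carbon. C3 is joined to the methylene carbon C2, and C2 to C5, which with O7 forms an aldehyde. The ester group is the same on both sides of the arrow.

The step drawn here, read from left to right, is a propargyl Claisen-type [3,3]-sigmatropic rearrangement to an allene.

Which bonds are made and lost outright? One bond forms and one breaks. C2-C3 forms, joining the methylene end of the vinyl group to the outer alkyne carbon. O7-C9 breaks, separating the oxygen from the carbon that bears the aryl group.

What becomes of the other bonds among these atoms? C5-O7 rises to a double bond, which is the carbonyl of the aldehyde. C9-C4 rises to a double bond, which is one arm of the allene. C2-C5 drops to a single bond. C4-C3 goes from triple to double, which is the other arm of the allene.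

Does any hydrogen change its atom? None does: C9, C3 and C5 keep one each, and C2 keeps two.

Which atoms take part? The reacting atoms are C2, C5, O7, C9, C4 and C3, and at the saddle point they form a ring of six atoms.

At B3LYP-D3(BJ)/def2-SVP in the gas phase: electronic energies, counted from the minimum at the reactant end of the path; a bond's progress is the share made of its change in Wiberg bond order between the path's two ends. The step has a barrier of 22.9 kcal/mol and a reaction energy of -29.4 kcal/mol. At the saddle point C2-C3 measures 2.43 Å (bond order 0.23) and O7-C9 measures 1.89 Å (bond order 0.44). On the mean the two forming and breaking bonds have come 38% of their way at the saddle point; the 120 steps of its class computed alike show a median of 38%, eight of ten between 32% and 41%: this step lies inside that span. Cut in two at their median reaction energy, -24.9 kcal/mol, these steps part so: the more downhill half has its saddle points at a median of 37%, the other half at 40%: in this class the bonds have come less far at the saddle points of the more downhill steps; this step is of the more downhill half. Its class beside two others computed alike, in the order of their median reaction energies; each gives that median and the median of how far the bonds have come at the saddle points: a 1,3-dipolar cycloaddition of a nitrile imine to an alkyne, 149 steps: -107.9 kcal/mol, 15%; this step's class, 120 steps: -24.9 kcal/mol, 38%; a Chugaev elimination, 42 steps: +2.6 kcal/mol, 45%. Eight of ten or more of the steps of this step's class keep within 6 points of its median; allow for as much on a next step of the class; less far the more downhill that next step is.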